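`CO[C@H:8]1[CH:6]=[C:1](C2CC2)[C:3]1=O`

A methoxy group sits on C8, a cyclopropyl group sits on C1, and the carbonyl oxygen sits on C3, which lies between those two carbons in the ring. C6 carries only a hydrogen. The step to follow is `CO[C@H:8]1[CH:6]=[C:1](C2CC2)[C:3]1=O>>CO/[CH:8]=[CH:6]/[C:1](C1CC1)=[C:3]=O`.

The step drawn here, read from left to right, is an electrocyclic ring opening of a cyclobutenone to a vinylketene.

Which bonds must change? C3-C8 breaks, C3-C1 rises to a double bond, C6-C8 rises to a double bond, and C1-C6 drops to a single bond. In the product, C3 is the central carbon of the ketene and the methoxy group stands on the C6-C8 double bond.

What would the structures lead one to anticipate? One would expect the methoxy group on C8 to rotate outward as C3-C8 stretches. The forecaster reasoned that this lone-pair donor would stabilise the developing vacancy and noticeably lower the barrier. For the overall energy, the forecaster reasoned that opening the ring would nearly cancel against exchanging a conjugated carbonyl for a ketene. It expected the enol ether conjugated through to the ketene to pull the balance back toward thermoneutral. The product should then lie very slightly uphill.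

How high is the climb? What follows is electronic energy at ωB97M-V/def2-TZVP on geometries from B3LYP-D3(BJ)/def2-SVP in the gas phase wherever nothing else is named, with each barrier counted from the reactant at its lowest located minimum. The calculation arrives at a 26.6 kcal/mol barrier in electronic energy above the reactant at its lowest located minimum at ωB97M-V/def2-TZVP//B3LYP-D3(BJ)/def2-SVP in the gas phase. For that height, the blind forecast of 25.0 kcal/mol for the barrier in electronic energy above the reactant at its lowest located minimum at ωB97M-V/def2-TZVP//B3LYP-D3(BJ)/def2-SVP in the gas phase came out 1.6 kcal/mol too low, which counts as a hit.

From where is it counted? The minimum at the reactant end of the path is a starting point of its own, and from there the climb is a 26.1 kcal/mol barrier in electronic energy above the minimum at the reactant end of the path at ωB97M-V/def2-TZVP//B3LYP-D3(BJ)/def2-SVP in the gas phase.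

What do other levels give for the same saddle point? On the geometries optimised at B3LYP-D3(BJ)/def2-SVP, the saddle point's and those of the minima on both sides, the barrier in electronic energy above the reactant at its lowest located minimum in the gas phase comes to 22.3 kcal/mol at B3LYP-D3(BJ)/def2-SVP, 21.6 kcal/mol at B3LYP-D3(BJ)/def2-TZVP, 25.9 kcal/mol at M06-2X/6-311+G(d,p), 26.7 kcal/mol at M06-2X/6-31G(d) and 26.6 kcal/mol at ωB97M-V/def2-TZVP. Set beside the geometry's own level, going from B3LYP-D3(BJ)/def2-SVP to B3LYP-D3(BJ)/def2-TZVP//B3LYP-D3(BJ)/def2-SVP, in electronic energy in the gas phase, moves the barrier, counted from the reactant at its lowest located minimum, by 0.7 kcal/mol, which counts as about the same. Likewise, going from B3LYP-D3(BJ)/def2-SVP to M06-2X/6-311+G(d,p)//B3LYP-D3(BJ)/def2-SVP, in electronic energy in the gas phase, raises the barrier, counted from the reactant at its lowest located minimum, by 3.6 kcal/mol. In the same way, going from B3LYP-D3(BJ)/def2-SVP to M06-2X/6-31G(d)//B3LYP-D3(BJ)/def2-SVP, in electronic energy in the gas phase, raises the barrier, counted from the reactant at its lowest located minimum, by 4.4 kcal/mol.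

What do the continuum media do? Going from the gas phase to a conductor-like polarizable continuum model of acetonitrile at B3LYP-D3(BJ)/def2-SVP, in electronic energy, moves the barrier, counted from the reactant at its lowest located minimum, by 0.4 kcal/mol, which counts as about the same, and going from the gas phase to the SMD (solvation model based on density) continuum model of acetonitrile at B3LYP-D3(BJ)/def2-SVP, in electronic energy, moves the barrier, counted from the reactant at its lowest located minimum, by 0.7 kcal/mol, which counts as about the same. For the other medium, going from the gas phase to a conductor-like polarizable continuum model of toluene at B3LYP-D3(BJ)/def2-SVP, in electronic energy, moves the barrier, counted from the reactant at its lowest located minimum, by 0.2 kcal/mol, which counts as about the same, and going from the gas phase to the SMD (solvation model based on density) continuum model of toluene at B3LYP-D3(BJ)/def2-SVP, in electronic energy, moves the barrier, counted from the reactant at its lowest located minimum, by 0.8 kcal/mol, which counts as about the same.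

Where does the step lead? The path ends on a reaction energy in electronic energy between the minima at the two ends of the path at B3LYP-D3(BJ)/def2-SVP in the gas phase that comes to -2.8 kcal/mol. The same path also has a reaction energy in electronic energy between the minima at the two ends of the path at ωB97M-V/def2-TZVP//B3LYP-D3(BJ)/def2-SVP in the gas phase that comes to 0.2 kcal/mol. The two sides show a reaction energy in electronic energy between the separate, relaxed molecules of the two sides at ωB97M-V/def2-TZVP//B3LYP-D3(BJ)/def2-SVP in the gas phase that comes to -1.7 kcal/mol. The blind forecast of 2.0 kcal/mol for the reaction energy in electronic energy between the separate, relaxed molecules of the two sides at ωB97M-V/def2-TZVP//B3LYP-D3(BJ)/def2-SVP in the gas phase came out 3.7 kcal/mol too high.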